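A: One group is changed and the rest of the skeleton stays. In `C#C/[CH:5]=[CH:1]/[C:6]([NH2:9])=[O:7]` an ethynyl group stands on C5; in `C/C=C/C(N)=O` a methyl group stands there.

B: Where is C5 relative to the atoms that react?

A: It is one of them. The labelled reaction of the ethynyl member is `C#C/[CH:5]=[CH:1]/[C:6](=[O:7])[NH2:9]>>C#C[CH:5]([CH:1]=[C:6]=[O:7])[NH2:9]`. N9-C5 forms and C6-N9 breaks. The amino group leaves the carbonyl carbon C6 and arrives at C5, the very atom that carries the varied group. The drawn product has a ketene end, C1 to C6 to O7.

B: And the ring at the saddle point?

A: Four of the five labelled atoms make it up: N9, C5, C1 and C6. O7 is outside the ring, attached to C6.

B: Then my questions. What does the swap on C5 do to the barrier? How does the charge on C5 respond, and that on the migrating N9? Where does each step end?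

A: The convention comes ahead of any energy: barriers are counted from the minimum at the reactant end of the path; unless something else is named they are given in electronic energy, in the gas phase, at ωB97M-V/def2-TZVP//B3LYP-D3(BJ)/def2-SVP. For the two members, from the methyl member to the ethynyl member the barrier in electronic energy above the minimum at the reactant end of the path at ωB97M-V/def2-TZVP//B3LYP-D3(BJ)/def2-SVP in the gas phase goes up by 1.3 kcal/mol, from 60.6 kcal/mol to 61.9 kcal/mol.

B: Now the transition states. The group is on C5. The bond to ask about next is N9-C5, then C6-N9.

A: A word on the quantities: the bond orders are of Wiberg's kind, in the IAO basis and the charges are IAO charges, at B3LYP-D3(BJ)/def2-SVP. For both of those bonds, and for C6 as well, the two members are about the same in the share of its change in bond order that N9-C5 has made, the share of its change in bond order that C6-N9 has made and the charge on C6, all at the transition state.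

B: Where on the path does the saddle point lie?

A: By the computed bond changes, the transition state is central in both members.

B: Then the atom that bears the group itself. What charge sits on C5?

A: In the optimised saddle points, the charge on C5 at the transition state of the ethynyl member, 0.02 e, is more negative than that at the transition state of the methyl member, 0.07 e.

B: And the nitrogen on its way between the two carbons?

A: There, the charge on N9 at the transition state of the methyl member, -0.42 e, is more negative than that at the transition state of the ethynyl member, -0.39 e.

B: That leaves the end of the step. How do the two ketene products lie relative to their amides?

A: At the product end, the reaction energy in electronic energy between the minima at the two ends of the path at ωB97M-V/def2-TZVP//B3LYP-D3(BJ)/def2-SVP in the gas phase for the ethynyl member, 24.2 kcal/mol, is higher than that for the methyl member, 22.2 kcal/mol.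

B: One more check. What do the barriers look like at the level of the geometries themselves?

A: The ethynyl member shows a 60.9 kcal/mol barrier in electronic energy above the minimum at the reactant end of the path at B3LYP-D3(BJ)/def2-SVP in the gas phase for the ethynyl member.

B: And its partner?

A: The methyl member has a 59.5 kcal/mol barrier in electronic energy above the minimum at the reactant end of the path at B3LYP-D3(BJ)/def2-SVP in the gas phase for the methyl member.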